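`C=[C:1](C)[C:9](C)(O)[C:8](N)=[O:7]`

The bond to make is C1-O7 and the bond to break is C9-C1, both in `C=[C:1](C)[C:9](C)(O)[C:8](N)=[O:7]>>C=[C:1](C)[O:7]/[C:8](N)=[C:9](\C)O`. In this step a carbon-oxygen bond forms, a carbon-carbon bond breaks, a carbon-carbon single bond becomes a double bond and a carbon-oxygen double bond becomes a single bond; the steps of its class, steps that start from one molecule, taken from two public data sets and computed anew, all share this pattern of bonds between the same elements. In the steps of one class the same bonds change and the same ones share an atom; the members have at most 10 non-hydrogen atoms.

The reactant is a primary amide whose carbonyl carbon is joined to a quaternary carbon that carries a hydroxyl group. C8 is that amide carbon: it bears the amino group, holds O7 by a double bond and is joined to C9. C9 carries a methyl group and the hydroxyl group, and its other two bonds go to C8 and C1. C1 is an alkene carbon: it bears a methyl group, holds a methylene end by a double bond, and its fourth bond goes to C9. O7 is the carbonyl oxygen, and in the reactant it has no bond to C1. C9-C1 breaks and C1-O7 forms. C8-C9 rises to a double bond and C8-O7 drops to a single bond. At the saddle point C1, C9, C8 and O7 form a ring of four atoms. The product is an enol ether: O7 is now an ether oxygen between C1 and C8, C1 bears O7 in the place of C9, C8 bears the amino group and O7, and C9 bears the methyl and hydroxyl groups on the new double bond to C8.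

Both barriers count from the minimum at the reactant end of the path, at B3LYP-D3(BJ)/def2-SVP, with geometries and harmonic frequencies of that level, as an ideal gas at 298.15 K and 1 atm; in this class one molecule passes through the saddle point. The Gibbs free energy of activation is the electronic barrier plus the changes in zero-point energy and thermal enthalpy, plus the entropy term, which is minus the temperature times the change in entropy. In free energy the barrier of this step reads 81.7 kcal/mol, in electronic energy 84.2 kcal/mol: they differ by the correction, -2.5 kcal/mol. The class is counted over 244 steps: their median correction is -1.8 kcal/mol, and four in five of them fall between -3.2 kcal/mol and -0.4 kcal/mol; the step told here lies inside that range. With only the electronic barrier of a further step in hand: take off 1.8 kcal/mol, keep 1.4 kcal/mol as margin; at least four of five counted steps lay inside. Tried on this step: 84.2 kcal/mol with 1.8 kcal/mol taken off comes to 82.4 kcal/mol; the calculation gives 81.7 kcal/mol: 0.7 kcal/mol off, inside the margin.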